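`CCC(=O)[C:8]1=[CH:2][C@@H:3](OC)[C:5]1=O`

A: C5-C3, C5-C8, C2-C3 and C8-C2 are the bonds in play in `CCC(=O)[C:8]1=[CH:2][C@@H:3](OC)[C:5]1=O>>CCC(=O)[C:8](/[CH:2]=[CH:3]/OC)=[C:5]=O`. C5-C3 breaks. C5-C8 rises to a double bond, C2-C3 rises to a double bond, and C8-C2 drops to a single bond.

B: Does any new bond form between atoms that start apart?

A: No. All four pairs are bonded on the left side already, and on the right side three of them stay bonded. The left side holds a four-membered ring with a ketone carbonyl in it. C5 carries that carbonyl oxygen, C3 carries the methoxy group, and C8 carries the propanoyl group.

B: And the right side?

A: There is no ring on the right side. C5 now stands between C8 and its oxygen, with a double bond to each. C2 and C3 make up an alkene that ends in the methoxy group.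

B: Does any hydrogen move, or any substituent?

A: No. C2 and C3 carry one hydrogen each on both sides. The methoxy group stays on C3 and the propanoyl group stays on C8, and the carbonyl of the propanoyl group takes no part in the change.

The step drawn here, read from left to right, is an electrocyclic ring opening of a cyclobutenone to a vinylketene.

B: Then these matters are open. How many stages does the path have? Where along the stretch of bond change does the transition state lie? How high does it stand?

A: Two conventions come next. Unless something else is named, an energy here is an electronic energy at B3LYP-D3(BJ)/def2-SVP in the gas phase, and a barrier is counted from the minimum at the reactant end of the path. The charges are IAO charges and the bond orders are of Wiberg's kind, in the IAO basis.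

B: Start with the overall form of the path.

A: The path has a single stage.

B: Where does the transition state lie?

A: The transition state comes at 48% of the stretch of the path in which the bonds change. Judged by how far the bond changes have come, the transition state is central.

B: Which bond do we watch along the way?

A: C5-C3, the one bond that breaks. C5-C3 reaches half of its change at 47% of the stretch of the path in which the bonds change.

B: What does that bond look like at the saddle point, and what does the energy do there?

A: At 48% of the stretch of the path in which the bonds change the electronic energy at B3LYP-D3(BJ)/def2-SVP in the gas phase is 16.5 kcal/mol above the minimum at the reactant end of the path, with C5-C3 at 2.02 Å (bond order 0.44).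

B: Give me the barrier of the step.

A: The climb comes out as a barrier of 16.5 kcal/mol in electronic energy above the minimum at the reactant end of the path at B3LYP-D3(BJ)/def2-SVP in the gas phase, next to a barrier of 20.5 kcal/mol in electronic energy above the minimum at the reactant end of the path at ωB97M-V/def2-TZVP//B3LYP-D3(BJ)/def2-SVP in the gas phase.

B: What is there to look at on the far side of the saddle point?

A: C5-C3 again, with the energy beside it. At 73% of the stretch of the path in which the bonds change the electronic energy at B3LYP-D3(BJ)/def2-SVP in the gas phase is 7.5 kcal/mol above the minimum at the reactant end of the path, with C5-C3 at 2.29 Å (bond order 0.15). The point at 73% of that stretch is not the path's end: its energy stands 23.3 kcal/mol above the minimum at the product end of the path. The step has a reaction energy of -15.8 kcal/mol in electronic energy between the minima at the two ends of the path at B3LYP-D3(BJ)/def2-SVP in the gas phase.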